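`C[C:7](C)=[S+:3][O-:6].C[C:9]#[C:5]c1ccccn1`

All right, let us start with what stands on the reacting atoms. C7 carries two methyl groups and a double bond to S3, S3 carries the formal positive charge, and O6, bonded to S3, carries the formal negative one. In the alkyne, C9 bears a methyl group and C5 bears a pyridine ring, joined through the ring carbon next to the nitrogen. We write the step on the board: `C[C:7](C)=[S+:3][O-:6].C[C:9]#[C:5]c1ccccn1>>C[C:7]1(C)[S:3][O:6][C:9](C)=[C:5]1c1ccccn1`.

As drawn, from left to right, this step is a 1,3-dipolar cycloaddition of a sulfine (a thiocarbonyl oxide) to an alkyne.

We can read the bond changes off the drawing. C7-C5 forms and O6-C9 forms, so two new bonds join the molecules. C7-S3 drops to a single bond, and C5-C9, a triple bond as drawn, is a double bond in the product. The product has a five-membered ring of C7, S3, O6, C9 and C5. At the saddle point the reacting atoms form a ring of five atoms.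

The saddle point and the minima on both sides are optimised at B3LYP-D3(BJ)/def2-SVP, and every other level is a single point on those structures. How high is the barrier at the geometry's own level? What does each other level give for this saddle point, and how far does each number stand from the first?

Barriers are counted from the separated molecules; unless something else is named they are given in electronic energy, in the gas phase, at B3LYP-D3(BJ)/def2-SVP. We open the column with a barrier of 9.6 kcal/mol in electronic energy above the separated molecules at B3LYP-D3(BJ)/def2-SVP in the gas phase. Beside it we write a barrier of 9.2 kcal/mol in electronic energy above the separated molecules at PBE0-D3(BJ)/def2-SVP//B3LYP-D3(BJ)/def2-SVP in the gas phase. Two of the remaining levels share one basis set. The calculation places the first of this pair at a barrier of 14.8 kcal/mol in electronic energy above the separated molecules at M06-2X/6-311+G(d,p)//B3LYP-D3(BJ)/def2-SVP in the gas phase. For the second of the pair we note a barrier of 17.5 kcal/mol in electronic energy above the separated molecules at ωB97X-D/6-311+G(d,p)//B3LYP-D3(BJ)/def2-SVP in the gas phase. One level is left, with a basis set of its own. We close the column with a barrier of 21.3 kcal/mol in electronic energy above the separated molecules at M06-2X/def2-TZVP//B3LYP-D3(BJ)/def2-SVP in the gas phase.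

Now the other end of the step: what separates the relaxed molecules on the two sides? We keep the same order of levels. The second column opens with a reaction energy of -60.9 kcal/mol in electronic energy between the separate, relaxed molecules of the two sides at B3LYP-D3(BJ)/def2-SVP in the gas phase. Next comes a reaction energy of -67.7 kcal/mol in electronic energy between the separate, relaxed molecules of the two sides at PBE0-D3(BJ)/def2-SVP//B3LYP-D3(BJ)/def2-SVP in the gas phase. The pair with the shared basis set gives a reaction energy of -59.6 kcal/mol in electronic energy between the separate, relaxed molecules of the two sides at M06-2X/6-311+G(d,p)//B3LYP-D3(BJ)/def2-SVP in the gas phase, and then a reaction energy of -57.3 kcal/mol in electronic energy between the separate, relaxed molecules of the two sides at ωB97X-D/6-311+G(d,p)//B3LYP-D3(BJ)/def2-SVP in the gas phase. The column ends with a reaction energy of -48.5 kcal/mol in electronic energy between the separate, relaxed molecules of the two sides at M06-2X/def2-TZVP//B3LYP-D3(BJ)/def2-SVP in the gas phase.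

Back to the saddle point, where we set each level against the geometry's own, again in the same order. Going from B3LYP-D3(BJ)/def2-SVP to PBE0-D3(BJ)/def2-SVP//B3LYP-D3(BJ)/def2-SVP, in electronic energy in the gas phase, moves the barrier, counted from the separated molecules, by 0.4 kcal/mol, which counts as about the same. We turn to the pair with the shared basis set. Going from B3LYP-D3(BJ)/def2-SVP to M06-2X/6-311+G(d,p)//B3LYP-D3(BJ)/def2-SVP, in electronic energy in the gas phase, raises the barrier, counted from the separated molecules, by 5.1 kcal/mol. For the partner in that pair, going from B3LYP-D3(BJ)/def2-SVP to ωB97X-D/6-311+G(d,p)//B3LYP-D3(BJ)/def2-SVP, in electronic energy in the gas phase, raises the barrier, counted from the separated molecules, by 7.9 kcal/mol. That leaves the level with a basis set of its own. Going from B3LYP-D3(BJ)/def2-SVP to M06-2X/def2-TZVP//B3LYP-D3(BJ)/def2-SVP, in electronic energy in the gas phase, raises the barrier, counted from the separated molecules, by 11.7 kcal/mol.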